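Groups at the reacting atoms, straight off the drawing: `C/[N:4]=[N+:9](\C)[N-:3]c1ccccc1.CS[C:6]#[CH:2]>>CS[C:6]1=[CH:2][N:4](C)[N:9](C)[N:3]1c1ccccc1`. The step drawn here, read from left to right, is a 1,3-dipolar cycloaddition of an azimine to an alkyne.

The azimine is an open chain of three nitrogens: N4, N9 and N3. N4 carries a methyl group and is drawn with a double bond to N9. N9, the middle atom, carries the second methyl group and a formal positive charge. N3 carries a phenyl group and a formal negative charge, and a single line joins it to N9. The two formal charges cancel, so the molecule is neutral overall.

The alkyne has the triple bond C2-C6. C2 is the terminal carbon and carries one hydrogen. C6 carries a sulfur atom, and that sulfur carries a methyl group.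

Now the bonds. Each end of the nitrogen chain meets one alkyne carbon, and the pairing as drawn is N4 with C2 and N3 with C6. That puts the methyl-bearing end of the chain on the hydrogen-bearing carbon, and the phenyl-bearing end on the sulfur-bearing carbon. N4-C2 forms. N3-C6 forms. Two bonds form, and none breaks in the drawing. N4-N9 drops to a single bond. C2-C6 goes from triple to double.

What is new in the product is a neutral ring of five atoms, three nitrogens and two carbons, closed by the two new bonds. Its formal charges are gone. N4 and N9 each bear a methyl group, N3 bears the phenyl group, C2 bears the hydrogen and C6 bears the sulfur with its methyl group.

B3LYP-D3(BJ)/def2-SVP, gas phase, for energies, geometries and harmonic frequencies alike; in this class two molecules meet at the saddle point, and both barriers count from the separated molecules. Added here is the change in zero-point energy, the energy that a molecule's vibrations keep even at absolute zero. The barrier goes from 5.7 kcal/mol in electronic energy to 6.7 kcal/mol with zero-point energy: by +1.0 kcal/mol. Over 338 counted reactions of the class: a median of +1.0 kcal/mol, +0.7 kcal/mol to +1.3 kcal/mol for four in five. A margin of 0.3 kcal/mol around the electronic barrier plus 1.0 kcal/mol took in at least four in five of these reactions: keep it for a further reaction. Here: 5.7 kcal/mol plus 1.0 kcal/mol makes 6.7 kcal/mol, against 6.7 kcal/mol computed: 0.0 kcal/mol apart, inside the margin.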